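`[H]/[O+]=[C-:5]\[C:4](=[C:2]=C)[CH:1]=C`

Look at the three atoms C1, C2 and C4. At the saddle point these reacting atoms form a ring of three. Here is the step as drawn: `[H]/[O+]=[C-:5]\[C:4](=[C:2]=C)[CH:1]=C>>C=[C:2]([C:4]#[C:5]O)[CH:1]=C`.

What do you read off the starting structure `[H]/[O+]=[C-:5]\[C:4](=[C:2]=C)[CH:1]=C`? C4 is the centre. It carries C5, which bears the oxygen with its hydrogen. It carries C2, the inner carbon of an allene unit. And it carries C1, the inner carbon of a vinyl group. Now read the product `C=[C:2]([C:4]#[C:5]O)[CH:1]=C`. The vinyl group stands on C2. What has to happen to get there? C2-C1 forms and C1-C4 breaks. The vinyl group moves from one carbon to its neighbour. The other three bonds adjust around it: C5-C4, drawn single in the reactant, rises to a triple bond, and C2-C4 drops to a single bond, as does the bond from C5 to oxygen. The formal charges on oxygen and C5 are gone in the product, which is drawn neutral.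

That much comes from the drawings. What they leave open is the height of the saddle point, and here you need a convention: barriers are counted from the minimum at the reactant end of the path; unless something else is named they are given in electronic energy, in the gas phase, at B3LYP-D3(BJ)/def2-SVP. The geometries, meaning the saddle point and the minima on both sides of it, were optimised at B3LYP-D3(BJ)/def2-SVP, and every other level enters as a single point on those structures.

How high is the climb at the geometry's own level? The calculation finds a barrier of 31.4 kcal/mol in electronic energy above the minimum at the reactant end of the path at B3LYP-D3(BJ)/def2-SVP in the gas phase. And where does the path end? The same level gives a -35.6 kcal/mol reaction energy in electronic energy between the minima at the two ends of the path at B3LYP-D3(BJ)/def2-SVP in the gas phase.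

Now ask the question of this lecture: how much does the number move when the level changes? Start with the level whose name differs only by the dispersion term: in electronic energy in the gas phase, the change from B3LYP-D3(BJ)/def2-SVP to B3LYP/def2-SVP//B3LYP-D3(BJ)/def2-SVP moves the barrier, counted from the minimum at the reactant end of the path, by 0.2 kcal/mol, which counts as about the same. Its value for the whole step is a -36.1 kcal/mol reaction energy in electronic energy between the minima at the two ends of the path at B3LYP/def2-SVP//B3LYP-D3(BJ)/def2-SVP in the gas phase.

Next in line is one of the two levels with the other basis set: in electronic energy in the gas phase, the change from B3LYP-D3(BJ)/def2-SVP to M06-2X/def2-TZVP//B3LYP-D3(BJ)/def2-SVP raises the barrier, counted from the minimum at the reactant end of the path, by 3.6 kcal/mol. For the two ends of the path you get a -37.1 kcal/mol reaction energy in electronic energy between the minima at the two ends of the path at M06-2X/def2-TZVP//B3LYP-D3(BJ)/def2-SVP in the gas phase.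

What about the remaining level? There, in electronic energy in the gas phase, the change from B3LYP-D3(BJ)/def2-SVP to ωB97M-V/def2-TZVP//B3LYP-D3(BJ)/def2-SVP raises the barrier, counted from the minimum at the reactant end of the path, by 7.0 kcal/mol. It yields a -32.5 kcal/mol reaction energy in electronic energy between the minima at the two ends of the path at ωB97M-V/def2-TZVP//B3LYP-D3(BJ)/def2-SVP in the gas phase.

Put the four barriers side by side in your notes: with the saddle point and the minima on both sides kept as optimised at B3LYP-D3(BJ)/def2-SVP, the barrier in electronic energy above the minimum at the reactant end of the path in the gas phase comes to 31.4 kcal/mol at B3LYP-D3(BJ)/def2-SVP, 31.6 kcal/mol at B3LYP/def2-SVP, 35.0 kcal/mol at M06-2X/def2-TZVP and 38.4 kcal/mol at ωB97M-V/def2-TZVP.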